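In `CN(C)[C:3](=[CH2:4])[CH2:1][S@@:2](C)=[O:8]>>CN(C)[C:3]([CH2:4][O:8][S:2]C)=[CH2:1]`, C4-O8 has to form and C1-S2 has to break. The drawn structures carry the rest of the change. On the left, C3 bears the dimethylamino group and is joined to C4 by a double bond and to C1 by a single bond, while S2 holds a methyl group, C1 and O8. On the right, C3-C1 rises to a double bond, C4-C3 drops to a single bond and S2-O8 drops to a single bond, and O8 now links C4 to S2. As drawn, from left to right, this step is a [2,3]-sigmatropic rearrangement of an allylic sulfoxide or selenoxide (the Mislow-Evans type).

The saddle point and the minima on both sides were optimised at B3LYP-D3(BJ)/def2-SVP in the gas phase. At that saddle point the reacting atoms form a ring of five atoms. Every other level named below is a single point on those same geometries. How high is the barrier on this path, what does the reaction energy come to, and how far do the two numbers differ from level to level? Energies are given in electronic energy at B3LYP-D3(BJ)/def2-SVP in the gas phase and a barrier is counted from the reactant at its lowest located minimum, unless something else is named. The calculation gives a barrier that comes to 18.6 kcal/mol in electronic energy above the reactant at its lowest located minimum at B3LYP-D3(BJ)/def2-SVP in the gas phase. The step comes with a reaction energy of -9.6 kcal/mol in electronic energy between the reactant and the product, each at its lowest located minimum at B3LYP-D3(BJ)/def2-SVP in the gas phase.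

What does the level with the same basis set as the geometry's own give? The single point arrives at a barrier that comes to 19.1 kcal/mol in electronic energy above the reactant at its lowest located minimum at B3LYP/def2-SVP//B3LYP-D3(BJ)/def2-SVP in the gas phase. Beside it stands a reaction energy of -11.3 kcal/mol in electronic energy between the reactant and the product, each at its lowest located minimum at B3LYP/def2-SVP//B3LYP-D3(BJ)/def2-SVP in the gas phase. With B3LYP-D3(BJ)/def2-SVP as the reference, B3LYP/def2-SVP//B3LYP-D3(BJ)/def2-SVP moves the barrier, counted from the reactant at its lowest located minimum, by no more than 0.5 kcal/mol, in electronic energy in the gas phase: the two values count as about the same.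

Changing the basis set on that same functional brings a barrier that comes to 21.4 kcal/mol in electronic energy above the reactant at its lowest located minimum at B3LYP/6-31G(d)//B3LYP-D3(BJ)/def2-SVP in the gas phase. For the two minima this single point yields a reaction energy of -8.2 kcal/mol in electronic energy between the reactant and the product, each at its lowest located minimum at B3LYP/6-31G(d)//B3LYP-D3(BJ)/def2-SVP in the gas phase. With B3LYP-D3(BJ)/def2-SVP as the reference, B3LYP/6-31G(d)//B3LYP-D3(BJ)/def2-SVP gives a barrier, counted from the reactant at its lowest located minimum, that is 2.8 kcal/mol higher, in electronic energy in the gas phase.

What does another functional, with a basis set of its own, give for this same saddle point? The next single point comes to a barrier that comes to 28.8 kcal/mol in electronic energy above the reactant at its lowest located minimum at M06-2X/6-311+G(d,p)//B3LYP-D3(BJ)/def2-SVP in the gas phase. The two minima are then separated by a reaction energy of -7.7 kcal/mol in electronic energy between the reactant and the product, each at its lowest located minimum at M06-2X/6-311+G(d,p)//B3LYP-D3(BJ)/def2-SVP in the gas phase. With B3LYP-D3(BJ)/def2-SVP as the reference, M06-2X/6-311+G(d,p)//B3LYP-D3(BJ)/def2-SVP gives a barrier, counted from the reactant at its lowest located minimum, that is 10.2 kcal/mol higher, in electronic energy in the gas phase.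

And the remaining level, again on the same geometries? Here the saddle point stands at a barrier that comes to 33.9 kcal/mol in electronic energy above the reactant at its lowest located minimum at ωB97M-V/def2-TZVP//B3LYP-D3(BJ)/def2-SVP in the gas phase. The two ends of the step are linked by a reaction energy of 2.3 kcal/mol in electronic energy between the reactant and the product, each at its lowest located minimum at ωB97M-V/def2-TZVP//B3LYP-D3(BJ)/def2-SVP in the gas phase. With B3LYP-D3(BJ)/def2-SVP as the reference, ωB97M-V/def2-TZVP//B3LYP-D3(BJ)/def2-SVP gives a barrier, counted from the reactant at its lowest located minimum, that is 15.3 kcal/mol higher, in electronic energy in the gas phase.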